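In the reaction `CCC[C:5](/[CH:3]=[C:6](/C)[O:1][C:4](C)=O)=[N:2]\C>>CCC/[C:5](=[CH:3]/[C:6](C)=[O:1])[N:2](C)[C:4](C)=O`, the acetyl carbon C4, which bears a methyl group and a carbonyl oxygen, sits on O1, and the imine nitrogen N2, which bears a methyl group, stands at the other end of the chain O1, C6, C3, C5, N2. As drawn, from left to right, this step is a 1,5-shift of an acyl group from oxygen to nitrogen. The reactant is an enol acetate whose alkene carbon C6 carries O1 and a methyl group. The neighbouring alkene carbon C3 carries one hydrogen and is joined by a single bond to C5, and C5 carries a propyl group and the double bond to N2. The product is a ketone and an amide in one molecule: C6, with its methyl group, is the carbonyl carbon of the ketone with O1 as its oxygen, and N2 is the amide nitrogen, bonded to C4, C5 and its methyl group. N2-C4 forms and O1-C4 breaks. C6-O1 rises to a double bond, and C3-C6 drops to a single bond. C5-C3 rises to a double bond, and N2-C5 drops to a single bond. A reaction energy is the difference between the reactant and the product, each at its lowest located minimum; the comparison is of electronic energies in the gas phase; the geometries come from B3LYP-D3(BJ)/def2-SVP and stay the same at both levels. For this step the calculation gives a reaction energy of -9.6 kcal/mol at B3LYP/def2-SVP and of -10.6 kcal/mol at B3LYP-D3(BJ)/def2-SVP: a shift of -1.0 kcal/mol. For this class (156 counted steps), the shift has its median at -2.9 kcal/mol; -5.6 kcal/mol to -1.0 kcal/mol holds eight of ten; among those counted, this step lies at the upper end of that span. Given a further step of the class, the estimate of the reaction energy at B3LYP-D3(BJ)/def2-SVP is the value at B3LYP/def2-SVP less 2.9 kcal/mol, usually to within 2.7 kcal/mol (how far the span above reaches from its median); the margin is on the shift between the two levels alone, not on how accurate either level is. Applied to this step, the rule turns -9.6 kcal/mol into -12.5 kcal/mol (less 2.9 kcal/mol), against -10.6 kcal/mol at B3LYP-D3(BJ)/def2-SVP, a gap of 1.9 kcal/mol, inside the margin.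

How often such an estimate holds was counted on some computed cases of the class; for further cases it may hold less often.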